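In the diazo compound `COC(=O)[CH:4]=[N+:9]=[N-:8]` the carbon C4 carries a methyl ester group and is joined to N9, which is joined in turn to the terminal nitrogen N8. In the alkene `CN(C)[CH:1]=[CH2:7]` the carbon C1 bears a dimethylamino group, while C7 is an unsubstituted methylene end. Two new bonds, C4-C1 and N8-C7, close the ring of the product `COC(=O)[C@H:4]1[N:9]=[N:8][CH2:7][C@H:1]1N(C)C`, and C1-C7 and C4-N9 each drop to a single bond. The ester-bearing and the amino-bearing carbons thus become neighbours in the drawn ring.

The forecaster reasoned that the amino group pushes electron density onto the methylene end of the alkene. It reasoned further that the ester group leaves the diazo partner ready to accept that density at its terminal nitrogen. Such a pairing was expected to react quickly, so the climb should be low, although the forecaster thought that the lost conjugation of the alkene and the imbalance of the two forming bonds would keep it from vanishing. For the reaction energy the forecaster argued that pi bonds are traded for sigma bonds, and that the retained nitrogen-nitrogen double bond would temper the gain.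

A convention is needed at this point: barriers are counted from the separated molecules; unless something else is named they are given in electronic energy, in the gas phase, at ωB97M-V/def2-TZVP//B3LYP-D3(BJ)/def2-SVP. For the five-membered saddle point, in which the ester carbonyl group is s-cis to the reacting C4-N9 double bond, the calculation gives a barrier of 23.6 kcal/mol in electronic energy above the separated molecules at ωB97M-V/def2-TZVP//B3LYP-D3(BJ)/def2-SVP in the gas phase. On the height of this climb, the blind forecast of 10.0 kcal/mol for the barrier in electronic energy above the separated molecules at ωB97M-V/def2-TZVP//B3LYP-D3(BJ)/def2-SVP in the gas phase lies 13.6 kcal/mol under the calculated value. The cycloadduct is reached with a reaction energy in electronic energy between the separate, relaxed molecules of the two sides at ωB97M-V/def2-TZVP//B3LYP-D3(BJ)/def2-SVP in the gas phase that comes to -25.6 kcal/mol. The blind forecast of -32.0 kcal/mol for the reaction energy in electronic energy between the separate, relaxed molecules of the two sides at ωB97M-V/def2-TZVP//B3LYP-D3(BJ)/def2-SVP in the gas phase lies 6.4 kcal/mol under the calculated value.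

The starting point of the count is the next variable. With the other zero the same saddle point shows a barrier of 29.4 kcal/mol in electronic energy above the complex of the two partners at ωB97M-V/def2-TZVP//B3LYP-D3(BJ)/def2-SVP in the gas phase. At the level of the geometry itself, counted from the complex of the two partners the barrier in electronic energy at B3LYP-D3(BJ)/def2-SVP in the gas phase is 8.0 kcal/mol higher than counted from the separated molecules. The depth of the complex is no sharp number here: in a double-zeta basis close partners borrow each other's basis functions, and that lowers both the complex and the transition state by a few kcal/mol against the separated molecules.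

Next comes the level of theory, with the geometries left untouched: the barrier in electronic energy above the separated molecules in the gas phase, always with the saddle point and the minima on both sides as optimised at B3LYP-D3(BJ)/def2-SVP, comes to 16.6 kcal/mol at B3LYP-D3(BJ)/def2-SVP, 23.0 kcal/mol at B3LYP/6-31G(d), 22.1 kcal/mol at M06-2X/6-311+G(d,p), 19.6 kcal/mol at M06-2X/6-31G(d) and 23.6 kcal/mol at ωB97M-V/def2-TZVP. Against the geometry's own level, going from B3LYP-D3(BJ)/def2-SVP to B3LYP/6-31G(d)//B3LYP-D3(BJ)/def2-SVP, in electronic energy in the gas phase, raises the barrier, counted from the separated molecules, by 6.4 kcal/mol. Likewise, going from B3LYP-D3(BJ)/def2-SVP to M06-2X/6-311+G(d,p)//B3LYP-D3(BJ)/def2-SVP, in electronic energy in the gas phase, raises the barrier, counted from the separated molecules, by 5.5 kcal/mol, and going from B3LYP-D3(BJ)/def2-SVP to M06-2X/6-31G(d)//B3LYP-D3(BJ)/def2-SVP, in electronic energy in the gas phase, raises the barrier, counted from the separated molecules, by 3.0 kcal/mol.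

The medium is the remaining variable. For acetonitrile, going from the gas phase to a conductor-like polarizable continuum model of acetonitrile at B3LYP-D3(BJ)/def2-SVP, in electronic energy, moves the barrier, counted from the separated molecules, by 0.0 kcal/mol, which counts as about the same, and going from the gas phase to the SMD (solvation model based on density) continuum model of acetonitrile at B3LYP-D3(BJ)/def2-SVP, in electronic energy, moves the barrier, counted from the separated molecules, by 0.5 kcal/mol, which counts as about the same. For toluene, going from the gas phase to a conductor-like polarizable continuum model of toluene at B3LYP-D3(BJ)/def2-SVP, in electronic energy, moves the barrier, counted from the separated molecules, by 0.1 kcal/mol, which counts as about the same, and going from the gas phase to the SMD (solvation model based on density) continuum model of toluene at B3LYP-D3(BJ)/def2-SVP, in electronic energy, moves the barrier, counted from the separated molecules, by 0.1 kcal/mol, which counts as about the same.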